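The question: starting from the structures alone, trace how the new bonds of this reaction arise and say where on its path the transition state lies.

The reaction as drawn is `C[C:5]#[N+:7][CH2-:4].C/[CH:3]=[CH:1]/C1OCCO1>>C[C:5]1=[N:7][CH2:4][C@H:3](C)[C@H:1]1C1OCCO1`. Read the left-hand partner `C[C:5]#[N+:7][CH2-:4]` from its ends. C5 carries a methyl group and is joined by a triple bond to N7, which bears the formal positive charge. N7 is bonded in turn to C4, a methylene end with the formal negative charge. The two charges thus sit on neighbouring atoms, and the chain of reacting atoms runs C5, N7, C4. In the right-hand partner `C/[CH:3]=[CH:1]/C1OCCO1` the reacting atoms are C3 and C1, joined by a double bond. C3 carries a methyl group and one hydrogen. C1 carries one hydrogen and a ring. That ring has five members: three carbon atoms and two oxygen atoms. The ring carbon bonded to C1 stands between both oxygen atoms.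

Two bonds form: C5-C1 and C4-C3. Each joins one end of the chain to one end of the double bond, so a new ring closes through C5, N7, C4, C3 and C1. C1-C3 drops to a single bond, and C5-N7 drops from a triple to a double bond. The pairing can be read straight from the drawing: C5, with its methyl group, goes to C1, the carbon with the ring, and the methylene end C4 goes to C3, the carbon with the methyl group. The product is drawn with no formal charges.

As drawn, from left to right, this step is a 1,3-dipolar cycloaddition of a nitrile ylide to an alkene.

With the bonds named, the path comes next. Energies are given in electronic energy at B3LYP-D3(BJ)/def2-SVP in the gas phase and a barrier is counted from the complex of the two partners, unless something else is named. By bond order is meant the Wiberg bond order in the IAO basis, by charge the IAO charge.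

Take C5 with C1, and C4 with C3. 1% of the way along the stretch of the path in which the bonds change, the electronic energy at B3LYP-D3(BJ)/def2-SVP in the gas phase lies 4.9 kcal/mol above the complex of the two partners; C5-C1 measures 2.79 Å (bond order 0.05), C4-C3 measures 3.04 Å (0.05).

Where does the transition state lie? 40% of the stretch of the path in which the bonds change lies before the transition state.

How high is it? The climb to it comes out as a barrier of 8.4 kcal/mol at B3LYP-D3(BJ)/def2-SVP in the gas phase, in electronic energy, above the complex of the two partners. Beside that figure stands a barrier of 9.8 kcal/mol at ωB97M-V/def2-TZVP//B3LYP-D3(BJ)/def2-SVP in the gas phase, in electronic energy, above the complex of the two partners.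

How far have the two forming bonds changed at that point? At the transition state the two forming bonds stand, on average, at 22% of their change in bond order; under 40% counts as early and over 60% as late, so it is early; the per cent of the stretch measures something else, the place on the way. Along the path the bonds change in one stage.

Next, look again at C5 with C1 and C4 with C3. 98% of the way along the stretch of the path in which the bonds change, the electronic energy at B3LYP-D3(BJ)/def2-SVP in the gas phase lies 47.7 kcal/mol below the complex of the two partners; C5-C1 measures 1.76 Å (bond order 0.89), C4-C3 measures 1.64 Å (0.94).

From the point at 98% of that stretch the energy has 18.7 kcal/mol yet to fall to the minimum at the product end of the path. The calculation gives a -66.4 kcal/mol reaction energy at B3LYP-D3(BJ)/def2-SVP in the gas phase, in electronic energy, between the minima at the two ends of the path. This step's reaction energy is better taken from ωB97M-V/def2-TZVP, which on the same geometries gives -74.6 kcal/mol.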